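Which bonds are made and which are broken when these two molecules react in `C=C/C=C/[c:2]1o[cH:6][cH:3][cH:7]1.N#C/[CH:8]=[CH:1]/C#N>>C=C/C=C/[C@@:2]12O[C@@H:6]([CH:3]=[CH:7]1)[C@@H:1](C#N)[C@@H:8]2C#N`?

C2-C8 forms and C6-C1 forms, two new carbon-carbon single bonds on the product side. The bonds that disappear are the pi bonds of C2-C7, C3-C6 and C8-C1, each of which drops to a single bond, and C7-C3 rises to a double bond.

The step drawn here, read from left to right, is a Diels-Alder reaction.

Let us take the molecules one by one. On the left stands a furan ring, made up of the ring oxygen and the carbons C2, C7, C3 and C6. C2 carries an open butadienyl chain, and each of the other three ring carbons carries a hydrogen. Its partner is fumaronitrile, an alkene whose two carbons, C8 and C1, each bear one cyano group and one hydrogen, with the two cyano groups trans across the double bond.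

On the right stands one molecule, a bicycle. Its six-membered carbon ring runs C2, C7, C3, C6, C1, C8, and the oxygen forms a bridge between C2 and C6. Look now at the substituents in the product. C2 is bonded to the oxygen, C7, C8 and the butadienyl chain, and it bears no hydrogen. C6 is bonded to the oxygen, C3, C1 and a hydrogen. C8 and C1 each hold a cyano group and a hydrogen. All four of these carbons are drawn as stereocentres.

Electronic energies in the gas phase are used throughout; a reaction energy is the difference between the separate, relaxed molecules of the two sides; the two levels differ in how the energy is computed, not in the structures: the geometries are those of B3LYP-D3(BJ)/def2-SVP.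

The reaction energy of this step is -1.8 kcal/mol at B3LYP-D3(BJ)/def2-SVP, 2.0 kcal/mol at B3LYP-D3(BJ)/def2-TZVP, a shift of +3.8 kcal/mol; the reaction energy's sign turns between the two levels.

Within the class, over 4,069 counted steps, shifts run from +5.0 kcal/mol to +8.9 kcal/mol in eight cases of ten, with a median of +7.6 kcal/mol; this step is among those counted and lies under that span.

With a further step of this class in hand, add 7.6 kcal/mol to the value at B3LYP-D3(BJ)/def2-SVP, and the result estimates that step's reaction energy at B3LYP-D3(BJ)/def2-TZVP, give or take 2.6 kcal/mol, that span's farthest reach from its median; the margin is on the shift between the two levels alone, not on how accurate either level is.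

Worked on this step, -1.8 kcal/mol plus 7.6 kcal/mol makes 5.8 kcal/mol; the calculation at B3LYP-D3(BJ)/def2-TZVP has 2.0 kcal/mol; the two values lie 3.8 kcal/mol apart, outside the margin. For steps much like this one the more reliable ωB97M-V/def2-TZVP puts the reaction energy about 12 kcal/mol lower than B3LYP-D3(BJ)/def2-TZVP does, which would make it about -10 kcal/mol for this step. In electronic energy the step is therefore downhill, not uphill.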